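Look at the groups on the reacting atoms in `C1CC[CH:6]=[N+:4]([O-:8])C1.C[N:7]=[CH2:1]>>C[N:7]1[O:8][N:4]2CCCC[C@H:6]2[CH2:1]1`. What sits at C6? One hydrogen and a ring methylene, and a double bond joins C6 to N4, which carries O8 and a further ring methylene. As drawn, from left to right, this step is a 1,3-dipolar cycloaddition of a nitrone to an imine. This way round is one of two ways in which these two partners could add; calculation alone does not settle which way such partners take in an experiment.

Take the nitrone: you have a six-membered ring of N4, C6 and four methylene groups, with a positive formal charge on N4 and a negative one on O8. And the imine? C1 is a methylene end, double-bonded to N7, and N7 bears a methyl group. Which bonds change? Two bonds form: C6-C1 joins carbon to carbon, and O8-N7 joins oxygen to nitrogen. C6-N4 drops to a single bond, and C1-N7 drops to a single bond. What is new in the product? A five-membered ring of C1, C6, N4, O8 and N7, which shares the C6-N4 bond with the six-membered ring. Both formal charges are gone, C6 is now a stereocentre, and N7 bears its methyl group, O8 and C1.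

One level throughout, B3LYP-D3(BJ)/def2-SVP, gas phase, geometries and harmonic frequencies included; in this class two molecules meet at the saddle point; each barrier is taken from the separated molecules. This step's numbers are for its endo transition state, which lies above the exo one. A barrier with zero-point energy is the electronic barrier plus the change in the energy that vibrations retain at absolute zero. This step's barrier is 20.4 kcal/mol in electronic energy and 22.2 kcal/mol with zero-point energy: a correction of +1.8 kcal/mol. 65 of this class's steps give a median correction of +2.0 kcal/mol; their middle four fifths span +1.6 kcal/mol to +2.2 kcal/mol; the step told here lies inside that range. The rule to carry over: electronic barrier plus 2.0 kcal/mol gives the barrier with zero-point energy, within 0.4 kcal/mol for at least four in five counted steps. For this step the sum is 22.4 kcal/mol, the computed barrier 22.2 kcal/mol: a gap of 0.2 kcal/mol, inside the margin.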